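`O=[N+]([O-])c1cccc([C@H:9]2[CH:6]=[CH:1][CH2:3][S@:7](=O)[O:4]2)c1>>O=[N+]([O-])c1cccc(/[CH:9]=[CH:6]/[CH:1]=[CH2:3])c1.O=[S:7]=[O:4]`

`O=[S@:7]1[CH2:3][CH:1]=[CH:6][C@H:9](C(F)F)[O:4]1>>O=[S:7]=[O:4].FC(F)/[CH:9]=[CH:6]/[CH:1]=[CH2:3]`

One class holds both reactions shown: taken from left to right as drawn, either one is a retro-hetero-Diels-Alder loss of sulfur dioxide from a sultine to a diene.

One change separates the two structures: the group on C9 is 3-nitrophenyl in the 3-nitrophenyl member and difluoromethyl in the difluoromethyl member. Left-hand side, each member: one molecule, a six-membered sultine ring running C9, C6, C1, C3, S7, O4 and back to C9, with a second oxygen on S7 outside the ring. Right-hand side, each member: two molecules, an open-chain diene and sulfur dioxide.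

Bond changes, noted once for both members. C3-S7 breaks and C9-O4 breaks; the ring is gone, and the two fragments share no bond. C3-C1 rises to a double bond, and C6-C9 rises to a double bond. C1-C6 drops to a single bond. O4-S7 rises to a double bond. The diene chain reads C9, C6, C1, C3, with C3 as its methylene end. C9 and S7 are drawn as stereocentres on the left-hand side, and neither is one on the right-hand side.

Where the varied group sits: directly on C9 on both sides, on an atom whose bonds change. C9 is the ring carbon bonded to O4 on the left-hand side and the substituted end of the diene on the right-hand side. In the 3-nitrophenyl member a benzene ring carbon is bonded to C9, and the nitro group stands meta to that carbon, away from the atoms whose bonds change. In the difluoromethyl member the carbon bonded to C9 carries both fluorines.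

The same structures, those optimised at B3LYP-D3(BJ)/def2-SVP, are used at both levels; lower means more negative or less positive, and a lower member is named only where the two differ by more than 1.0 kcal/mol; a reaction energy is, for both members, the difference between the separate, relaxed molecules of the two sides, left-hand side subtracted from right-hand side; the four reaction energies are electronic energies, computed for the gas phase. Taken at B3LYP-D3(BJ)/def2-SVP, the reaction energy is 9.3 kcal/mol in the 3-nitrophenyl member's case and 14.7 kcal/mol in the difluoromethyl member's; the two differ by 5.4 kcal/mol, with the 3-nitrophenyl member the lower. At B3LYP-D3(BJ)/def2-TZVP, -0.8 kcal/mol is computed as the reaction energy of the 3-nitrophenyl member, 2.8 kcal/mol as that of the difluoromethyl member; the two differ by 3.6 kcal/mol, with the 3-nitrophenyl member the lower. The difluoromethyl member's reaction energy less the 3-nitrophenyl member's equals the energy of an exchange on paper, in which the difluoromethyl member's reaction runs forwards and the 3-nitrophenyl member's backwards. Between B3LYP-D3(BJ)/def2-SVP and B3LYP-D3(BJ)/def2-TZVP the shifts in reaction energy are -10.1 kcal/mol for the 3-nitrophenyl member, -11.9 kcal/mol for the difluoromethyl member; the difference between the two changes by 1.8 kcal/mol, from +5.4 kcal/mol to +3.6 kcal/mol. In this class, where 306 pairs of 266 reactions are counted, the median sizes are 10.7 kcal/mol for the shift of a reaction energy and 0.3 kcal/mol for the change of a difference; in eight pairs out of ten the change stays at 0.9 kcal/mol or less; for the 159 pairs that can be ranked at B3LYP-D3(BJ)/def2-SVP, the ranking at B3LYP-D3(BJ)/def2-TZVP is the same in 130, reversed in none and too close to call in 29; the pairs counted for the class include this pair. Given a further pair from this class, the difference at B3LYP-D3(BJ)/def2-SVP is kept as the estimate at B3LYP-D3(BJ)/def2-TZVP, with 0.9 kcal/mol either way covering eight cases out of ten; the lower member stays the lower in 130 of 159 pairs that can be ranked; a difference changes by 0.3 kcal/mol in the median, a reaction energy on its own shifts by 10.7 kcal/mol: at least twice as much; whether either level is right in itself, these counts do not say. The rule, applied to this pair, misses by 1.8 kcal/mol, outside the 0.9 kcal/mol allowed; at B3LYP-D3(BJ)/def2-SVP as at B3LYP-D3(BJ)/def2-TZVP, the lower reaction energy belongs to the 3-nitrophenyl member.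

How often such an estimate holds was counted on some computed cases of the class; for further cases it may hold less often.

On the same geometries ωB97M-V/def2-TZVP gives reaction energies of +6.1 kcal/mol for the 3-nitrophenyl member and +8.6 kcal/mol for the difluoromethyl member. Whether the step for the 3-nitrophenyl member is uphill or downhill therefore depends on the level.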